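Which bonds have to be made and broken in `C[C:1]1(C)[CH:2]=[CH:8][C:3](C2CCC2)=[CH:5][S:7]1>>C[C:1](C)=[CH:2]/[CH:8]=[C:3](/C1CCC1)[CH:5]=[S:7]`? S7-C1 breaks. Between atoms that are apart on the left, nothing new is drawn on the right: the step makes no bond between a fresh pair of atoms.

What, then, happens to the bonds that remain? On the left, S7 is joined to C1, C1 to C2, C2 to C8, C8 to C3, C3 to C5, and C5 to S7, which closes a ring of six atoms. C1 carries two methyl groups and C3 carries a cyclobutyl group, on both sides of the arrow. C2-C8 drops to a single bond and C3-C5 drops to a single bond. C1-C2 rises to a double bond, C8-C3 rises to a double bond and S7-C5 rises to a double bond. The ring has become an open chain, with the sulfur at one end and the two methyl groups at the other.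

The step drawn here, read from left to right, is a six-electron ring opening of a 2H-thiopyran, in which the bond from sulfur to the saturated ring carbon breaks, to an open-chain thiocarbonyl compound with a cis middle double bond.

Where do the structures of this step come from? The saddle point and the minima on both sides were optimised at B3LYP-D3(BJ)/def2-SVP, in the gas phase. Every other level named below is a single point on those geometries.

That leaves three questions. What does going to each of the other levels do to the barrier? How high is the barrier at each level? And what is the energy between reactant and product at each level? Barriers are counted from the reactant at its lowest located minimum; unless something else is named they are given in electronic energy, in the gas phase, at B3LYP-D3(BJ)/def2-SVP.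

Take the shifts to begin with. The first of the other levels changes the basis set alone: set against B3LYP-D3(BJ)/def2-SVP, B3LYP-D3(BJ)/def2-TZVP//B3LYP-D3(BJ)/def2-SVP moves the barrier, counted from the reactant at its lowest located minimum, by 0.3 kcal/mol, which counts as about the same, both in electronic energy in the gas phase. Three levels remain, each with a functional of its own. For the next of them, set against B3LYP-D3(BJ)/def2-SVP, M06-2X/def2-TZVP//B3LYP-D3(BJ)/def2-SVP raises the barrier, counted from the reactant at its lowest located minimum, by 6.8 kcal/mol, both in electronic energy in the gas phase. Then comes another: set against B3LYP-D3(BJ)/def2-SVP, ωB97M-V/def2-TZVP//B3LYP-D3(BJ)/def2-SVP raises the barrier, counted from the reactant at its lowest located minimum, by 8.2 kcal/mol, both in electronic energy in the gas phase. The final one completes the series: set against B3LYP-D3(BJ)/def2-SVP, ωB97X-D/def2-TZVP//B3LYP-D3(BJ)/def2-SVP raises the barrier, counted from the reactant at its lowest located minimum, by 6.9 kcal/mol, both in electronic energy in the gas phase.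

With the shifts settled, how high is the barrier itself, level by level? In the same order of levels, on the geometries optimised at B3LYP-D3(BJ)/def2-SVP, the saddle point's and those of the minima on both sides, the barrier in electronic energy above the reactant at its lowest located minimum in the gas phase comes to 24.5 kcal/mol at B3LYP-D3(BJ)/def2-SVP, 24.8 kcal/mol at B3LYP-D3(BJ)/def2-TZVP, 31.3 kcal/mol at M06-2X/def2-TZVP, 32.7 kcal/mol at ωB97M-V/def2-TZVP and 31.4 kcal/mol at ωB97X-D/def2-TZVP.

Now the two ends of the path, with the saddle point left aside. The step from the ring to the open chain carries a reaction energy of 10.5 kcal/mol at B3LYP-D3(BJ)/def2-SVP in the gas phase, in electronic energy, between the reactant and the product, each at its lowest located minimum. With the change of basis set comes a reaction energy of 10.2 kcal/mol at B3LYP-D3(BJ)/def2-TZVP//B3LYP-D3(BJ)/def2-SVP in the gas phase, in electronic energy, between the reactant and the product, each at its lowest located minimum. The next level gives a reaction energy of 15.1 kcal/mol at M06-2X/def2-TZVP//B3LYP-D3(BJ)/def2-SVP in the gas phase, in electronic energy, between the reactant and the product, each at its lowest located minimum. After it stands a reaction energy of 17.2 kcal/mol at ωB97M-V/def2-TZVP//B3LYP-D3(BJ)/def2-SVP in the gas phase, in electronic energy, between the reactant and the product, each at its lowest located minimum. The series closes with a reaction energy of 14.8 kcal/mol at ωB97X-D/def2-TZVP//B3LYP-D3(BJ)/def2-SVP in the gas phase, in electronic energy, between the reactant and the product, each at its lowest located minimum.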